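`C[C:9](C)=[C:7]=O.CCC(C)=[C:6]=[O:3]`

Four bonds are in play here: C9-C6 forms, C7-O3 forms, C9-C7 drops to a single bond and C6-O3 drops to a single bond. The whole change, as drawn, is `C[C:9](C)=[C:7]=O.CCC(C)=[C:6]=[O:3]>>CC/C(C)=[C:6]1\[C:9](C)(C)[C:7](=O)[O:3]1`. One reactant, `C[C:9](C)=[C:7]=O`, is dimethylketene: C9 is its substituted end and carries two methyl groups, and C7 is its central carbon, double-bonded to C9 on one side and to an unlabelled oxygen on the other. The other reactant, `CCC(C)=[C:6]=[O:3]`, is ethylmethylketene: its central carbon C6 is double-bonded to O3 on one side and, on the other, to an unlabelled carbon that bears one ethyl group and one methyl group. Dimethylketene thus enters through its carbon pair, C9 and C7, and ethylmethylketene through its carbon and oxygen pair, C6 and O3. No hydrogen stands on any of these four atoms. Neither the carbon-oxygen double bond at C7 nor the carbon-carbon double bond at C6 is among the bonds that change, and both are still drawn in the product.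

The product, `CC/C(C)=[C:6]1\[C:9](C)(C)[C:7](=O)[O:3]1`, holds a four-membered ring. Going round it, the atoms are C6, C9, C7 and O3. C9 is now a ring carbon with four single bonds, and its two methyl groups stay on it. C7 carries the carbonyl oxygen that it brought, and with O3 it makes up an ester group inside the ring. C6 stays double-bonded to the carbon outside the ring, which still bears the ethyl group and the methyl group. As drawn, the ethyl group stands on the side of C9 and the methyl group on the side of O3.

A card of this reaction's class is counted over 37 reactions that we have computed ourselves, each with a path that joins its two ends; each is, as drawn, a [2+2] cycloaddition of two ketenes to a 4-alkylidene beta-lactone (the diketene type); all of them pair two disubstituted ketenes. At ωB97M-V/def2-TZVP//B3LYP-D3(BJ)/def2-SVP in the gas phase, all energies are electronic; a barrier counts from the separated molecules. The card's barriers have a median of 16.9 kcal/mol; eight of ten lie between 12.7 kcal/mol and 23.3 kcal/mol. With each member left out in turn, the median of the others misses its barrier by 3.6 kcal/mol on the mean and comes within two kcal/mol for 38% of them. Made without this reaction, the estimate is 16.8 kcal/mol. Computed for this reaction itself, the barrier is 22.3 kcal/mol. That lies inside the span of the card's middle eight tenths. The estimate is 5.5 kcal/mol too low; this miss is larger than the card's mean error, 3.6 kcal/mol. At the saddle point, for C9-C6 the card's middle eight tenths run from 1.76 Å to 2.11 Å, the card's estimate is 1.99 Å, the calculated length 1.86 Å; for C7-O3 the card's middle eight tenths run from 2.18 Å to 2.48 Å, the card's estimate is 2.36 Å, the calculated length 2.35 Å. As judged by how far its bonds have changed, the saddle point is early.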